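Do the endo and exo paths from one diene and one thioaldehyde differ in their barriers? I start from the drawing and from nothing else. I write the reaction out with its labels: `C1C[C:3](=[CH2:5])[C:4](=[CH2:1])C1.CC[CH:6]=[S:2]>>CC[C@H:6]1[CH2:5][C:3]2=[C:4](CCC2)[CH2:1][S:2]1`.

I read the partners one at a time. The diene is `C1C[C:3](=[CH2:5])[C:4](=[CH2:1])C1`. A five-membered ring carries two neighbouring methylene ends. C3 and C4 are ring carbons bonded to each other, and each carries a double bond outward: C3 to C5, C4 to C1. The dienophile is `CC[CH:6]=[S:2]`. Its C6 carries an ethyl group and one hydrogen, and its double bond runs to S2.

Now I list the changes. Two bonds form. C5-C6 forms. C1-S2 forms. C3-C4 rises to a double bond. C5-C3 drops to a single bond. C4-C1 drops to a single bond. C6-S2 drops to a single bond.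

I walk round the new ring to check it: C1, S2, C6, C5, C3, C4, and back to C1. That makes six atoms, so a six-membered ring closes, with sulfur in it. It shares C3-C4 with the old five-membered ring. C6 now has four different neighbours: S2, C5, the ethyl group and a hydrogen. That atom is a stereocentre.

Here is the fork: an endo or an exo approach. The endo product is `CC[C@H:6]1[CH2:5][C:3]2=[C:4](CCC2)[CH2:1][S:2]1`. The exo product is `CC[C@@H:6]1[CH2:5][C:3]2=[C:4](CCC2)[CH2:1][S:2]1`. I compare the two strings. They have the same atoms and the same bonds, and they carry opposite configurations at C6. They are mirror images, and the hand drawn is arbitrary, since each path gives both enantiomers. The paths make and break identical bonds, then, and they part by the shape of the transition state, endo or exo. The reference group for those names is the ethyl group. At each transition state the reacting atoms form a ring of six atoms.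

That leaves me three questions. How high is each barrier from the common zero? How far apart do the two barriers lie? And what, inside the two transition states, can be set side by side?

The drawing stops at structures. For heights I need the calculation. My convention from here on: energies are given in electronic energy at ωB97M-V/def2-TZVP//B3LYP-D3(BJ)/def2-SVP in the gas phase and a barrier is counted from the separated molecules, unless something else is named.

I take the two barriers side by side: the barrier in electronic energy above the separated molecules at ωB97M-V/def2-TZVP//B3LYP-D3(BJ)/def2-SVP in the gas phase on the endo path, 6.2 kcal/mol, and that on the exo path, 6.7 kcal/mol, are about the same.

How far apart is that pair? The barrier in electronic energy above the separated molecules at ωB97M-V/def2-TZVP//B3LYP-D3(BJ)/def2-SVP in the gas phase of the exo path and that of the endo path lie 0.5 kcal/mol apart, which counts as about the same.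

For the verdict, the endo path and the exo path lie too close to name a winner.

I move on to the transition states themselves. I need the terms for bonds and atoms in place, and I fix them now: the bond orders are of Wiberg's kind, in the IAO basis and the charges are IAO charges, at B3LYP-D3(BJ)/def2-SVP.

Where does each path stand on its way from the separated molecules to the product? The transition state is early in both paths.

Next I set the new bonds and the carbon ends of the two paths beside each other. The two paths are about the same in the share of its change in bond order that C5-C6 has made, the share of its change in bond order that C1-S2 has made, the charge on C5, the charge on C1 and the charge on C6, all at the transition state.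

I turn to the exo path alone. How do its two new bonds stand against each other at the saddle point? At the exo transition state, C5-C6 and C1-S2 are about equally far along.

What about sulfur itself, the atom that sets this dienophile apart from an all-carbon one? The optimised structures carry S2 with a charge of -0.11 e at the endo transition state and S2 with a charge of -0.09 e at the exo transition state.

I leave the saddle points and go to the end of each path, the two products as drawn. At that end, the reaction energy in electronic energy between the separate, relaxed molecules of the two sides at ωB97M-V/def2-TZVP//B3LYP-D3(BJ)/def2-SVP in the gas phase on the endo path, -47.1 kcal/mol, and that on the exo path, -47.3 kcal/mol, are about the same. Between mirror images, that small gap can only come from the conformers computed.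

One pair of numbers remains, the barriers from the method that supplied the geometries: the barrier in electronic energy above the separated molecules at B3LYP-D3(BJ)/def2-SVP in the gas phase on the endo path, -0.6 kcal/mol, and that on the exo path, -0.2 kcal/mol, are about the same.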